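`CC(=O)[CH:4]=[N+:1]=[N-:7].C[C:8](C)=[CH2:9]`

Notes to self, one step, one saddle point. Diazo ketone meets alkene: an acetyl group is attached to the diazo carbon C4 and two methyl groups are attached to the alkene carbon C8, in `CC(=O)[CH:4]=[N+:1]=[N-:7].C[C:8](C)=[CH2:9]>>CC(=O)[C@@H:4]1[N:1]=[N:7][C:8](C)(C)[CH2:9]1`.

C4 also carries one hydrogen and is double-bonded to N1, which has the formal plus charge. N1 is double-bonded in turn to the terminal N7, which has the formal minus charge. On the other partner, C9 is the methylene end of the alkene, double-bonded to C8 and carrying two hydrogens.

Now read the product against that. C4 ends up bonded to C9, the methylene carbon, and N7 ends up bonded to C8, the carbon with the two methyl groups. So C4-C9 forms and N7-C8 forms, both in the same step. C4-N1 drops to a single bond and C9-C8 drops to a single bond. N1-N7 is drawn double on both sides, and the formal charges on N1 and N7 are gone from the product.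

What comes out is a five-membered ring of C4, N1, N7, C8 and C9. C4 now carries four different groups: the acetyl group, its hydrogen, N1 and C9. That makes it a stereocentre, and the drawing shows one configuration. C8 holds both methyl groups along with N7 and C9. The acetyl group and the methyl groups carry no changing bond.

At the saddle point the reacting atoms C4, N1, N7, C8 and C9 form a ring of five atoms, and the acetyl carbonyl group there is s-trans to the C4-N1 bond. How high does that saddle point lie?

No structure was relaxed in a solvent: each number there rests on single points at the gas-phase geometries and is set against the gas phase; energies are electronic, at B3LYP-D3(BJ)/def2-SVP, the barrier counted from the complex of the two partners; 0.5 kcal/mol or less counts as about the same. The calculation finds a barrier of 21.2 kcal/mol in the gas phase. In the conductor-like model acetonitrile raises the barrier by 0.8 kcal/mol and toluene raises it by 0.4 kcal/mol: the second counts as about the same as in the gas phase. In SMD acetonitrile raises the barrier by 0.4 kcal/mol and toluene raises it by 0.2 kcal/mol: both count as about the same as in the gas phase. The conductor-like model and SMD lie within 0.5 kcal/mol of each other in the barrier, for each solvent. Charges are IAO charges. The labelled atoms are the diazo carbon C4, its two nitrogens N1 and N7, and the alkene carbons C8 and C9: C4-C9 and N7-C8 form, C4-N1 and C9-C8 drop to single bonds, and N1-N7 is drawn double on both sides. At the transition state the labelled atoms bear 0.29 e less charge, signs aside, than at the reactant end of the path. Of every 100 steps computed alike whose labelled atoms bear over 0.10 e less charge, signs aside, at the transition state, acetonitrile in the conductor-like model lowers the barrier in 31, leaves it about the same in 36 and raises it in 33: this step is one of the 33 with the higher barrier; in SMD acetonitrile leaves this step's barrier about the same.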